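What barrier and what reaction energy does the step `O=C(C(F)(F)F)/[CH:9]=[S+:6]/[O-:1].C1COC(C[C:5]#[CH:7])O1>>O=C(C(F)(F)F)[C@H:9]1[S:6][O:1][CH:7]=[C:5]1CC1OCCO1` have at each of four levels of theory?

At the saddle point the reacting atoms C9, S6, O1, C7 and C5 form a ring of five atoms. Two bonds form, C9-C5 and O1-C7. In the drawn product C9-S6 drops to a single bond, and C5 and C7, joined by a triple bond on the left, are joined by a double bond on the right. The carbonyl group with its trifluoromethyl group stays on C9, and the ring with two oxygens stays on the methylene group at C5. The step drawn here, read from left to right, is a 1,3-dipolar cycloaddition of a sulfine (a thiocarbonyl oxide) to an alkyne. This sulfine has two forms, and this step starts from the one with the larger group on carbon across from the oxygen; its barrier and reaction energy count from that form alone. The transition state is s-trans: the non-reacting carbonyl group on C9 has its oxygen on the side of its bond to C9 away from the double bond C9-S6.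

The saddle point and the minima on both sides were optimised at B3LYP-D3(BJ)/def2-SVP. Every other level in this answer is a single point on those structures. Two questions are open. How high is the barrier at the geometry's own level, and what does each other level give in its place?

For the numbers, energies are given in electronic energy at B3LYP-D3(BJ)/def2-SVP in the gas phase and a barrier is counted from the separated molecules, unless something else is named. The geometry's own level gives the step a 7.0 kcal/mol barrier above the separated molecules, in electronic energy at B3LYP-D3(BJ)/def2-SVP in the gas phase. Between the two sides the calculation finds a reaction energy of -69.6 kcal/mol between the separate, relaxed molecules of the two sides, in electronic energy at B3LYP-D3(BJ)/def2-SVP in the gas phase.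

The first single point uses M06-2X/6-31G(d). The step now has an 11.1 kcal/mol barrier above the separated molecules, in electronic energy at M06-2X/6-31G(d)//B3LYP-D3(BJ)/def2-SVP in the gas phase. For the two sides this comes with a reaction energy of -74.1 kcal/mol between the separate, relaxed molecules of the two sides, in electronic energy at M06-2X/6-31G(d)//B3LYP-D3(BJ)/def2-SVP in the gas phase. As a shift, going from B3LYP-D3(BJ)/def2-SVP to M06-2X/6-31G(d)//B3LYP-D3(BJ)/def2-SVP, in electronic energy in the gas phase, raises the barrier, counted from the separated molecules, by 4.1 kcal/mol.

The basis set is the next thing to change. What is the barrier now? The calculation has a 20.9 kcal/mol barrier above the separated molecules, in electronic energy at M06-2X/def2-TZVP//B3LYP-D3(BJ)/def2-SVP in the gas phase. The two sides stand apart by a reaction energy of -55.9 kcal/mol between the separate, relaxed molecules of the two sides, in electronic energy at M06-2X/def2-TZVP//B3LYP-D3(BJ)/def2-SVP in the gas phase. As a shift, going from B3LYP-D3(BJ)/def2-SVP to M06-2X/def2-TZVP//B3LYP-D3(BJ)/def2-SVP, in electronic energy in the gas phase, raises the barrier, counted from the separated molecules, by 13.9 kcal/mol.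

A second functional on that basis set remains, ωB97M-V/def2-TZVP. The saddle point lies at a 20.8 kcal/mol barrier above the separated molecules, in electronic energy at ωB97M-V/def2-TZVP//B3LYP-D3(BJ)/def2-SVP in the gas phase. The two sides stand apart by a reaction energy of -56.2 kcal/mol between the separate, relaxed molecules of the two sides, in electronic energy at ωB97M-V/def2-TZVP//B3LYP-D3(BJ)/def2-SVP in the gas phase. As a shift, going from B3LYP-D3(BJ)/def2-SVP to ωB97M-V/def2-TZVP//B3LYP-D3(BJ)/def2-SVP, in electronic energy in the gas phase, raises the barrier, counted from the separated molecules, by 13.8 kcal/mol.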